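Question: for the internal methyl shift `[H]/N=[C:4](/N[O:2][CH3:1])[N:7](C)N>>[H]/N=[C:4](/N[O-:2])[N+:7](C)(N)[CH3:1]`, how high is the barrier, how long are the two changing bonds at the saddle point, and where along the reaction does that saddle point lie?

The forecaster could see the two drawn structures, the list of bonds that change, the level and the medium; it could see no energy, no length and no bond order. The drawings say this much. In `[H]/N=[C:4](/N[O:2][CH3:1])[N:7](C)N` the methyl carbon C1 hangs on the oxygen O2, which is bonded to a nitrogen on the central carbon C4. The nitrogen N7 is also bonded to C4, and it carries a methyl group and an amino group. In `[H]/N=[C:4](/N[O-:2])[N+:7](C)([CH3:1])N` the bond C1-O2 breaks and the bond C1-N7 forms. O2 then bears a formal negative charge, and N7, now with four substituents, a formal positive one.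

The forecaster reasoned that this is a substitution at a saturated carbon, with N7 attacking through its lone pair and O2 leaving as an anion. It reasoned that both ends are tied to C4, so that the attacking atom, the carbon and the leaving atom could not line up as such a substitution would want. The bent arrangement was expected to make the barrier greater than that of an untethered methyl transfer. The forecaster thought that the separated charges of the product would find no support from any surroundings, and it judged the oxygen a poor leaving group. From an energetically costly step the forecaster inferred a transition state that should look like the product, with the new bond to nitrogen expected to be fairly short and the bond to oxygen expected to be considerably stretched. The forecaster assumed as well that the tether would compress both distances, and it guessed the carbon-oxygen distance to be slightly the shorter of the two.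

Now the geometry. In the optimised reactant one finds C1-O2 measuring 1.42 Å at the reactant end of the path. At the saddle point the new contact appears as C1-N7 measuring 2.07 Å at the transition state, and the product end has C1-N7 measuring 1.50 Å at the product end of the path. On this distance, the blind forecast of 2.02 Å for C1-N7 at the transition state was 0.05 Å too short, which counts as a hit. The bond to the leaving oxygen appears as C1-O2 measuring 2.18 Å. The forecast of 1.96 Å for C1-O2 was 0.22 Å too short. The guess that the carbon-oxygen distance would be the shorter of the two does not hold.

The next question is how far each bond has come. A word on terms: by bond order is meant the Wiberg bond order in the IAO basis, by charge the IAO charge, at B3LYP-D3(BJ)/def2-SVP. The analysis shows C1-N7 with a bond order of 0.46 at the transition state and C1-O2 with a bond order of 0.40. In terms of progress, C1-N7 stands at 48% of its change in bond order, and C1-O2 stands at 60% of its change in bond order. Further, on average the two forming and breaking bonds stand at 54% of their change in bond order, and along the path the bonds change in one stage. As to the place of the saddle point, the blind forecast that the transition state would be late does not hold: this is a central transition state.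

The charges can be read in pairs. O2 carries a charge of -0.30 e on O2 at the reactant end of the path and then a charge of -0.51 e on O2 at the transition state. N7 carries a charge of -0.11 e on N7 at the reactant end of the path and then a charge of 0.01 e on N7 at the transition state.

Last come the energies, for which the level is M06-2X/def2-TZVP//B3LYP-D3(BJ)/def2-SVP in the gas phase and the energies are given in electronic energy, unless something else is named; a barrier is counted from the minimum at the reactant end of the path. The two ends of the path are separated by a reaction energy in electronic energy between the minima at the two ends of the path at M06-2X/def2-TZVP//B3LYP-D3(BJ)/def2-SVP in the gas phase that comes to 33.4 kcal/mol. For the climb to the saddle point the calculation gives a barrier in electronic energy above the minimum at the reactant end of the path at M06-2X/def2-TZVP//B3LYP-D3(BJ)/def2-SVP in the gas phase that comes to 76.0 kcal/mol. Here the blind forecast of 43.0 kcal/mol for the barrier in electronic energy above the minimum at the reactant end of the path at M06-2X/def2-TZVP//B3LYP-D3(BJ)/def2-SVP in the gas phase was 33.0 kcal/mol too low.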